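The structures in `CC(C)(C)[S-:9].CC[S@@+:3](C)[CH3:8]>>CC(C)(C)[S:9][CH3:8].CC[S:3]C` put a formal negative charge on S9, which is bonded to the quaternary carbon of a tert-butyl group, and a formal positive charge on S3, which carries an ethyl group, a methyl group and the labelled methyl carbon C8. C8 has three hydrogens and S3 as its only neighbours. Between the two sides of the arrow, S9-C8 forms and C8-S3 breaks, and each product is a neutral sulfur bonded to two carbons. As drawn, from left to right, this step is a bimolecular nucleophilic substitution at an onium salt by an anion.

The saddle point between these sides is a single structure, yet a barrier can be quoted for it in several ways. How high is it when counted in bare electronic energy? What happens to that figure as vibrational and thermal terms enter, as the standard state changes, and as the level of theory changes on fixed geometries? Unless the sentence names something else, read every energy as electronic energy at ωB97M-V/def2-TZVP on geometries from B3LYP-D3(BJ)/ma-def2-SVP (with p functions on hydrogen) in a conductor-like polarizable continuum model of acetonitrile and every barrier as measured from the separated molecules; the geometries were optimised in that medium too. The calculation assigns the step a barrier that comes to 13.9 kcal/mol above the separated molecules, in electronic energy at ωB97M-V/def2-TZVP//B3LYP-D3(BJ)/ma-def2-SVP (with p functions on hydrogen) in a conductor-like polarizable continuum model of acetonitrile.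

The kinds of energy form a ladder, and the rungs are taken in turn. On the rung of zero-point energy, the step shows a barrier that comes to 13.2 kcal/mol above the separated molecules, in electronic energy with zero-point energy at ωB97M-V/def2-TZVP//B3LYP-D3(BJ)/ma-def2-SVP (with p functions on hydrogen) in a conductor-like polarizable continuum model of acetonitrile. Enthalpy is the next rung, with a barrier that comes to 13.8 kcal/mol above the separated molecules, in enthalpy at ωB97M-V/def2-TZVP//B3LYP-D3(BJ)/ma-def2-SVP (with p functions on hydrogen) in a conductor-like polarizable continuum model of acetonitrile. The free energy comes next, in its harmonic form, where the step has a barrier that comes to 22.3 kcal/mol above the separated molecules, in free energy (harmonic, 1 atm) at ωB97M-V/def2-TZVP//B3LYP-D3(BJ)/ma-def2-SVP (with p functions on hydrogen) in a conductor-like polarizable continuum model of acetonitrile. Treating the low modes differently gives a barrier that comes to 24.2 kcal/mol above the separated molecules, in free energy (low modes after Grimme, 1 atm) at ωB97M-V/def2-TZVP//B3LYP-D3(BJ)/ma-def2-SVP (with p functions on hydrogen) in a conductor-like polarizable continuum model of acetonitrile. Both of these free energies refer to a standard state. The standard state of a dissolved species' free energy is the reference concentration or pressure to which that free energy is tied. Changing it leaves the harmonic treatment with a barrier that comes to 20.4 kcal/mol above the separated molecules, in free energy (harmonic, 1 M) at ωB97M-V/def2-TZVP//B3LYP-D3(BJ)/ma-def2-SVP (with p functions on hydrogen) in a conductor-like polarizable continuum model of acetonitrile. For the low modes after Grimme, the same change leaves a barrier that comes to 22.3 kcal/mol above the separated molecules, in free energy (low modes after Grimme, 1 M) at ωB97M-V/def2-TZVP//B3LYP-D3(BJ)/ma-def2-SVP (with p functions on hydrogen) in a conductor-like polarizable continuum model of acetonitrile.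

The geometries now stay fixed and the electronic energy returns, while the functional and basis set vary. The barrier in electronic energy above the separated molecules in a conductor-like polarizable continuum model of acetonitrile, always with the saddle point and the minima on both sides as optimised at B3LYP-D3(BJ)/ma-def2-SVP (with p functions on hydrogen), comes to 8.4 kcal/mol at B3LYP-D3(BJ)/ma-def2-SVP (with p functions on hydrogen), 7.9 kcal/mol at B3LYP-D3(BJ)/def2-TZVP, 13.2 kcal/mol at M06-2X/def2-TZVP, 10.5 kcal/mol at PBE0-D3(BJ)/def2-TZVP and 13.9 kcal/mol at ωB97M-V/def2-TZVP.

What remains is where the step leads. The path shows a -29.2 kcal/mol reaction energy between the minima at the two ends of the path, in electronic energy at B3LYP-D3(BJ)/ma-def2-SVP (with p functions on hydrogen) in a conductor-like polarizable continuum model of acetonitrile. The step has a -30.0 kcal/mol reaction energy between the minima at the two ends of the path, in electronic energy at ωB97M-V/def2-TZVP//B3LYP-D3(BJ)/ma-def2-SVP (with p functions on hydrogen) in a conductor-like polarizable continuum model of acetonitrile.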